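I read the drawing line by line. `N#CC[C:4]#[N+:5][S-:1].C[C:7](C)=[CH:6]CC#N>>C[C:7]1(C)[C:4](CC#N)=[N:5][S:1][C@H:6]1CC#N`.

On the left, C4 carries a cyanomethyl group and a triple bond to N5. N5 carries S1. The formal plus charge sits on N5 and the formal minus charge sits on S1. The other molecule is an alkene. Its C7 carries two methyl groups, and its C6 carries one hydrogen and a cyanomethyl group. So one alkene carbon has two carbon substituents and a double bond, and the other has one carbon substituent, one hydrogen and that same double bond.

Now the right side. C7 keeps both methyl groups and gains C4 as a neighbour. S1 keeps N5 and gains C6 as a neighbour. I commit to this: two bonds form, C4-C7 and S1-C6. The product holds a five-membered ring. Its atoms are C4, N5, S1, C6 and C7. C7-C6 drops to a single bond. C4-N5 is drawn triple on the left and double on the right. Each cyano group sits one methylene away from a reacting atom, one beside C4 and one beside C6. Both cyano groups are drawn alike on the two sides.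

As drawn, from left to right, this step is a 1,3-dipolar cycloaddition of a nitrile sulfide to an alkene.

I fix my terms for the path. Unless something else is named, an energy here is an electronic energy at B3LYP-D3(BJ)/def2-SVP in the gas phase, and a barrier is counted from the complex of the two partners. Also, bond orders are Wiberg bond orders in the IAO basis.

How far apart are C4 and C7, and S1 and C6, near the start of the stretch? 2% into the stretch of the path in which the bonds change, the electronic energy at B3LYP-D3(BJ)/def2-SVP in the gas phase stands at 11.8 kcal/mol above the complex of the two partners; C4-C7 is 2.67 Å long (bond order 0.05), S1-C6 is 2.96 Å long (0.06).

Where does the transition state lie? The transition state lies at 32% of the stretch of the path in which the bonds change.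

How high is it? The computed climb comes out as a 17.7 kcal/mol barrier in electronic energy above the complex of the two partners at B3LYP-D3(BJ)/def2-SVP in the gas phase. Beside it stands a 20.5 kcal/mol barrier in electronic energy above the complex of the two partners at ωB97M-V/def2-TZVP//B3LYP-D3(BJ)/def2-SVP in the gas phase.

How far have the bond changes come at that saddle point? Judged by how far the bond changes have come at the transition state, 28% on average (under 40% early, over 60% late), the transition state is early; the per cent of the stretch says where it lies on the way, which is another measure. I note the shape of the path as well. Along the path the bonds change in one stage.

What do C4-C7 and S1-C6 look like on the far side of the transition state? 76% into the stretch of the path in which the bonds change, the electronic energy at B3LYP-D3(BJ)/def2-SVP in the gas phase stands at 7.1 kcal/mol below the complex of the two partners; C4-C7 is 1.67 Å long (bond order 0.87), S1-C6 is 2.41 Å long (0.76).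

At 76% of that stretch the path is not yet at its end: the energy there lies 27.8 kcal/mol above the minimum at the product end of the path. The calculation gives a reaction energy of -34.9 kcal/mol in electronic energy between the minima at the two ends of the path at B3LYP-D3(BJ)/def2-SVP in the gas phase. On the same geometries the more reliable ωB97M-V/def2-TZVP gives this step a reaction energy of -45.6 kcal/mol.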